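Which groups sit on the reacting atoms of this step, which bonds change, and what margin do I keep on its barrier?

Let us begin with the reacting atoms in the drawing: `CC(=O)[N-:7][N+:5](C)=[CH2:6].NC(=O)[CH:9]=[CH2:4]>>CC(=O)[N:7]1[N:5](C)[CH2:6][CH2:4][C@@H:9]1C(N)=O`. As drawn, from left to right, this step is a 1,3-dipolar cycloaddition of an azomethine imine to an alkene. The azomethine imine `[CH2:6]=[N+:5](C)[N-:7]C(C)=O` reacts through a chain of three atoms: N7, N5 and C6. N7 carries the negative formal charge and an acetyl group. N5 carries the positive formal charge and a methyl group, and it is double-bonded to C6, a methylene carbon. The alkene `[CH2:4]=[CH:9]C(N)=O` reacts through C4, its unsubstituted methylene end, and C9, which bears one hydrogen and the carbamoyl group. Two bonds form: C6-C4 forms, and N7-C9 forms. C6-N5 drops to a single bond, and C4-C9 drops to a single bond. The product `CC(=O)[N:7]1[C@@H:9](C(N)=O)[CH2:4][CH2:6][N:5]1C` contains a five-membered ring and has neither of the formal charges of the azomethine imine. In that product, C9 is a stereocentre, drawn with one hydrogen, the carbamoyl group, N7 and C4 around it.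

Every barrier here is an electronic energy at B3LYP-D3(BJ)/def2-SVP; barriers are heights above the separated molecules; no structure was relaxed in a solvent model: each such model acts on the gas-phase geometries as they are. The path computed for this step runs through the exo saddle point. In the gas phase this step's barrier is 2.1 kcal/mol; in a conductor-like polarizable continuum model of acetonitrile it is 4.7 kcal/mol; the shift with the change of medium is +2.6 kcal/mol. Across the 221 steps counted in this class, the median shift of the barrier is +3.0 kcal/mol; eight of ten lie between +1.4 kcal/mol and +5.1 kcal/mol; this step belongs to those counted and lies within that span. For a further step that belongs to this class, the estimate of the barrier in the conductor-like model of acetonitrile is the value in the gas phase plus 3.0 kcal/mol, the margin being 2.1 kcal/mol (so far does the span reach from its median); the margin is as wide as the shift scatters in the class and says nothing of a model's accuracy; more than half of the median shift is margin here (2.1 kcal/mol of 3.0 kcal/mol): the direction carries to a further step, the size much less so. This step's barrier by the rule is 2.1 kcal/mol plus 3.0 kcal/mol, which is 5.1 kcal/mol; computed in the conductor-like model of acetonitrile, the barrier is 4.7 kcal/mol, and that leaves 0.4 kcal/mol, inside the margin; had nothing been added, 2.6 kcal/mol would lie between the two.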